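Both starting materials are four-membered lactones, and one ring carbon in each carries two methyl groups. In the labelled drawing of the 4-pyridyl member, `C[C:5]1(C)[C:8](=O)[O:4][C@@H:7]1c1ccncc1`, that carbon is C5, the carbonyl carbon is C8, the ring oxygen is O4, and C7 carries one hydrogen and the group that varies. The other member, `C[C:5]1(C)[C:8](=O)[O:4][C@@H:7]1C1OCCO1`, has the same ring with a cyclic acetal group in place of the 4-pyridyl ring. The step for the first member is `C[C:5]1(C)[C:8](=O)[O:4][C@@H:7]1c1ccncc1>>C[C:5](C)=[CH:7]c1ccncc1.O=[C:8]=[O:4]`, and the second runs the same way. C5-C8 breaks, C7-O4 breaks, and C5-C7 and C8-O4 each rise to a double bond as carbon dioxide departs. The group that varies therefore sits directly on a reacting atom: C7 is one end of the carbon-oxygen bond that breaks, and one end of the new double bond.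

The forecaster expected positive charge to build on C7 as C7-O4 ran ahead of C5-C8. It reasoned that a 4-pyridyl ring would spread that charge over its pi system and conjugate with the forming alkene. The forecaster thought that the cyclic acetal group would pull electron density from C7 through its two oxygens, and that it would offer no pi overlap. It concluded that the 4-pyridyl member would have the lower barrier, and it guessed a size for the gap.

The level is ωB97M-V/def2-TZVP//B3LYP-D3(BJ)/def2-SVP in the gas phase and the energies are given in electronic energy, unless something else is named; a barrier is counted from the reactant at its lowest located minimum. The blind forecast that the 4-pyridyl member would have the lower barrier does not hold: the barrier in electronic energy above the reactant at its lowest located minimum at ωB97M-V/def2-TZVP//B3LYP-D3(BJ)/def2-SVP in the gas phase for the 4-pyridyl member, 45.7 kcal/mol, is higher than that for the 1,3-dioxolan-2-yl member, 44.0 kcal/mol. On the size of the gap, the blind forecast of 3.0 kcal/mol for the gap by which the 4-pyridyl member would lie below the other, both barriers taken in electronic energy above the reactant at its lowest located minimum at ωB97M-V/def2-TZVP//B3LYP-D3(BJ)/def2-SVP in the gas phase, came out 4.7 kcal/mol too large. With the acetal group on C7, the barrier in electronic energy above the reactant at its lowest located minimum at ωB97M-V/def2-TZVP//B3LYP-D3(BJ)/def2-SVP in the gas phase of the 1,3-dioxolan-2-yl member lies 1.7 kcal/mol below that of the 4-pyridyl member.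

What do the two transition states look like? Bond orders are Wiberg bond orders in the IAO basis, at B3LYP-D3(BJ)/def2-SVP. The change was made on C7, and the bond to look at now is C7-O4. In the optimised structures, C7-O4 at the transition state of the 4-pyridyl member, 2.19 Å, is longer than that bond at the transition state of the 1,3-dioxolan-2-yl member, 2.14 Å. Across the ring lies the other breaking bond, and C5-C8 at the transition state of the 1,3-dioxolan-2-yl member, 1.80 Å, is longer than that bond at the transition state of the 4-pyridyl member, 1.76 Å. Turning from lengths to bond orders, the mean share of their change in bond order that the two breaking bonds have made at the transition state of the 4-pyridyl member, 59%, and that at the transition state of the 1,3-dioxolan-2-yl member, 60%, are about the same. As for how evenly the two bonds break, the synchronicity at the transition state of the 4-pyridyl member, 0.65, is smaller than that at the transition state of the 1,3-dioxolan-2-yl member, 0.71. Within the first member, C7-O4 is further along than C5-C8 at the transition state of the 4-pyridyl member, and the second member gives its own answer: at the transition state of the 1,3-dioxolan-2-yl member, C7-O4 is further along than C5-C8. On the place of each saddle point along the path, the transition state of the 4-pyridyl member is central, while the transition state of the 1,3-dioxolan-2-yl member is late.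

Each step ends in its alkene and carbon dioxide, and the reaction energy in electronic energy between the separate, relaxed molecules of the two sides at ωB97M-V/def2-TZVP//B3LYP-D3(BJ)/def2-SVP in the gas phase for the 4-pyridyl member, -9.4 kcal/mol, is lower than that for the 1,3-dioxolan-2-yl member, -7.2 kcal/mol. For the two barriers once more, the barrier in electronic energy above the reactant at its lowest located minimum at B3LYP-D3(BJ)/def2-SVP in the gas phase for the 4-pyridyl member, 39.3 kcal/mol, and that for the 1,3-dioxolan-2-yl member, 38.9 kcal/mol, are about the same.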